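How much does the barrier of this step depend on the kind of calculation behind it, and what does that tell me about a next step of its kind?

Begin with the groups around the reacting atoms in `[H]/[O+:4]=[C-:8]\[CH:2](C(N)=O)[CH2:7]O>>NC(=O)/[CH:2]=[C:8](\[OH:4])[CH2:7]O`: C2 carries a primary amide group, a hydrogen and C7, a methylene carbon that bears a hydroxyl group, while C8 is bonded to C2 and O4 alone. A carbon-carbon bond forms, a carbon-carbon bond breaks, a carbon-carbon single bond becomes a double bond and a carbon-oxygen double bond becomes a single bond: this pattern the step shares with the other members of its class, steps that start from one molecule, all from a public data set, all recomputed alike. Membership goes by the changing bonds and by which of them share an atom, not by what else the molecule bears; the largest member has 10 non-hydrogen atoms.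

In the reactant, O4 bears a hydrogen and a formal positive charge, C8 bears a formal negative charge, and a double bond joins the two. In the step, C7-C2 breaks and the new bond C7-C8 forms, so the hydroxymethyl group changes carbons. C8-O4 drops to a single bond and C8-C2 rises to a double bond. At the saddle point C2, C7 and C8 form a ring of three atoms, and O4 lies outside it. The product is a neutral enol: C8 now bears the hydroxyl group of O4 and the hydroxymethyl group, and C2 bears the amide group and its hydrogen.

On geometries from B3LYP-D3(BJ)/def2-SVP throughout: electronic energies in the gas phase, with barriers from the minimum at the reactant end of the path. +0.5 kcal/mol: by so much this step's barrier moves from B3LYP/def2-SVP, 31.7 kcal/mol, to B3LYP-D3(BJ)/def2-SVP, 32.2 kcal/mol. For that change the class's median is +0.1 kcal/mol over 62 steps computed alike; eight of ten lie between -0.1 kcal/mol and +0.5 kcal/mol; this step lies at the upper edge of that span. The class's median move is small, +0.1 kcal/mol, so it is the allowance that counts; take the barrier at B3LYP/def2-SVP of a next step computed alike and add the median of its class; the barrier at B3LYP-D3(BJ)/def2-SVP should lie within 0.4 kcal/mol of that: it held in eight of ten or more of these steps. This step's own barriers, 31.7 kcal/mol at B3LYP/def2-SVP and 32.2 kcal/mol at B3LYP-D3(BJ)/def2-SVP, differ by 0.5 kcal/mol; with the median added the sum reads 31.8 kcal/mol and misses by 0.4 kcal/mol: within the allowance. The 62 steps counted include this step.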